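Groups next to the reacting atoms, as drawn in `CCOC(=O)[C@H]1[C@H](C)[C@H:5]2[CH:3]=[CH:8][C@@H:1]1[N:4]=[N:7]2>>CCOC(=O)[C@H]1[C@H](C)[CH:5]=[CH:3][CH:8]=[CH:1]1.[N:7]#[N:4]`: the ethyl ester sits on the ring carbon bonded to C1, and the methyl group sits on the ring carbon bonded to C5. Those two substituted carbons are bonded to each other, and each keeps one hydrogen. C1 and C5 carry no substituent of their own, only one hydrogen apiece, and the same goes for C3 and C8.

Now the skeleton. The reactant is one neutral molecule built on a six-membered carbon ring. In that ring, C3 and C8 share a double bond, with C3 bonded to C5 and C8 bonded to C1. Across the ring runs a link of two doubly bonded nitrogens, N4 on C1 and N7 on C5.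

In this step, C5-N7 breaks and N4-C1 breaks, and the link departs as dinitrogen, with N7-N4 rising to a triple bond. C5-C3 and C1-C8 each rise to a double bond, while C8-C3 drops to a single bond. One molecule gives two: dinitrogen and a cyclohexadiene, in which C1 and C5 are now alkene carbons, each bearing its hydrogen and no nitrogen.

For this reaction's class there is a card (a summary in numbers, counted over reactions of one class), made from 49 reactions that we computed ourselves; as drawn, each is a retro-Diels-Alder loss of dinitrogen from the bridged adduct of an azine and an alkene or allene; all of them start from the adduct of 3-methyl-1,2,4,5-tetrazine, pyridazine or a 1,2,4-triazine, and a monosubstituted alkene, an (E)-1,2-disubstituted alkene, a 1,1-disubstituted or trisubstituted alkene, or a cyclopropene; they have 14 to 17 non-hydrogen atoms in all. A barrier counts from the minimum at the reactant end of the path; all energies are electronic, at ωB97M-V/def2-TZVP//B3LYP-D3(BJ)/def2-SVP in the gas phase. The card's barriers have a median of 11.2 kcal/mol; eight of ten lie between 9.3 kcal/mol and 12.3 kcal/mol. Estimating each member by the median of all the others gives a mean absolute error of 1.3 kcal/mol, and 88% of the members come out within two kcal/mol. The card's estimate for this reaction, made without it, comes to 11.2 kcal/mol. Calculated, this reaction's barrier is 10.1 kcal/mol. Held against the range that eight in ten of the card's barriers fill, this barrier lies inside it. By 1.1 kcal/mol the estimate is too high: a miss about as large as the card's mean error, 1.3 kcal/mol. Of the two breaking bonds the card counts, in each reaction, the shorter and the longer; at the saddle point, eight of ten of the card's reactions show the shorter breaking bond (C5-N7 here) at 1.77 Å to 1.82 Å; estimate 1.80 Å, calculation 1.81 Å; eight of ten of the card's reactions show the longer breaking bond (N4-C1 here) at 1.81 Å to 1.86 Å; estimate 1.83 Å, calculation 1.83 Å.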